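I look at the reactant as drawn: `CO[C:4](=[CH2:7])[O:8][CH2:5][C:3](c1ccc(Cl)cc1)=[CH2:2]`. C4 carries a methoxy group. C4 is double-bonded to the methylene C7. C4 also holds O8. O8 is bonded to the methylene C5. C5 sits on C3. C3 carries the para-chlorophenyl group. C3 is double-bonded to the methylene C2. So C2, C5 and C7 bear no substituent, and the aryl group stands on the middle atom of the allyl part. I trace a chain of six atoms: C7, C4, O8, C5, C3, C2. The two ends of that chain are C7 and C2.

Now the whole reaction as drawn: `CO[C:4](=[CH2:7])[O:8][CH2:5][C:3](c1ccc(Cl)cc1)=[CH2:2]>>CO[C:4]([CH2:7][CH2:2][C:3](c1ccc(Cl)cc1)=[CH2:5])=[O:8]`. I read off the bonds. C7-C2 forms. O8-C5 breaks. C4-O8 rises to a double bond. C5-C3 rises to a double bond. C7-C4 drops to a single bond. C3-C2 drops to a single bond. The methoxy group stays on C4, and the para-chlorophenyl group stays on C3.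

Is there a fork in the bonds? I see none. Both paths make and break the same bonds. The fork is in the shape. At the saddle point, the reacting atoms form a ring of six atoms. On the chair path, they lie roughly as in the chair form of cyclohexane. On the boat path, they lie roughly as in the boat form of cyclohexane.

The forecaster reasoned that the methylene ends would offer no substituent that could favour the boat. The forecaster argued that the boat would eclipse bonds along its two three-atom halves. The forecaster thought that the para-chlorophenyl group at C3 would stabilise both transition states by similar amounts and would not close the gap. The forecaster expected that the chair path would have the clearly lower barrier. It expected a gap of the usual size for an unsubstituted acyclic six-atom rearrangement.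

I fix the energy convention now. Unless the sentence names something else, read every energy as electronic energy at ωB97M-V/def2-TZVP on geometries from B3LYP-D3(BJ)/def2-SVP in the gas phase and every barrier as measured from the reactant at its lowest located minimum. The order of the two barriers comes next. The blind forecast that the chair path would have the lower barrier holds: the barrier in electronic energy above the reactant at its lowest located minimum at ωB97M-V/def2-TZVP//B3LYP-D3(BJ)/def2-SVP in the gas phase on the boat path, 26.0 kcal/mol, is higher than that on the chair path, 22.9 kcal/mol. The blind forecast of 6.0 kcal/mol for the gap by which the chair path would lie below the other, both barriers taken in electronic energy above the reactant at its lowest located minimum at ωB97M-V/def2-TZVP//B3LYP-D3(BJ)/def2-SVP in the gas phase, came out 2.9 kcal/mol too large.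

In the calculation, the barrier in electronic energy above the reactant at its lowest located minimum at ωB97M-V/def2-TZVP//B3LYP-D3(BJ)/def2-SVP in the gas phase of the chair path lies 3.1 kcal/mol below that of the boat path. The chair path is favoured over the boat path, of the paths computed.

What about the end point? Both paths arrive at `C=C(CCC(=O)OC)c1ccc(Cl)cc1`. The reaction energy in electronic energy between the reactant and the product, each at its lowest located minimum at ωB97M-V/def2-TZVP//B3LYP-D3(BJ)/def2-SVP in the gas phase on the boat path, -37.0 kcal/mol, and that on the chair path, -36.8 kcal/mol, are about the same.

I go to the saddle points. Bond orders are Wiberg bond orders in the IAO basis, at B3LYP-D3(BJ)/def2-SVP. The optimised chair structure has 2.40 Å for C7-C2 and 1.82 Å for O8-C5 at the chair transition state. The optimised boat structure has 2.48 Å for C7-C2 and 1.83 Å for O8-C5 at the boat transition state. The two paths are about the same in the O8-C5 distance, the share of its change in bond order that C7-C2 has made and the share of its change in bond order that O8-C5 has made, all at the transition state. Now the one distance that differs. C7-C2 at the chair transition state, 2.40 Å, is shorter than that bond at the boat transition state, 2.48 Å. Next I take the boat saddle point alone. At the boat transition state, C7-C2 is less advanced than O8-C5. Where do the saddle points stand along their paths? The transition state is early in both paths.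

Does the barrier go along with the C7-C2 distance at the transition state?

In this pair the lower barrier in electronic energy above the reactant at its lowest located minimum at ωB97M-V/def2-TZVP//B3LYP-D3(BJ)/def2-SVP in the gas phase goes with the shorter C7-C2 distance at the transition state.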